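In `Clc1cccc([C:7]2=[C:9](Cl)[CH2:8][C:2](=[O:6])[CH2:1]2)c1>>[O+:6]#[C-:2].Clc1cccc([C:7]([C:9](Cl)=[CH2:8])=[CH2:1])c1`, C8-C2 and C1-C2 are the two bonds that break, and no new bond forms between atoms that were apart. The reactant is a cyclic ketone with a five-membered ring. Its carbonyl carbon C2 carries O6 and stands between the two methylene groups C1 and C8. C1 is joined to C7, C8 to C9, and C7 and C9 share the carbon-carbon double bond of the ring. C9 bears a chlorine atom. C7 bears a phenyl ring with a second chlorine atom meta to C7. C2 leaves with O6 as carbon monoxide, in which C2-O6 is drawn as a triple bond with a formal positive charge on O6 and a formal negative charge on C2. The remaining carbon chain is an open diene: C8-C9 rises to a double bond, C7-C1 rises to a double bond, and C9-C7 drops to a single bond. C1 and C8 are now terminal methylene ends of that diene. We have computed 32 reactions of this reaction's class ourselves and counted them into a card (a summary in numbers, counted over reactions of one class); as drawn, each of them is a cheletropic loss of carbon monoxide from a cyclic ketone to a diene; all of them start from a 3-cyclopentenone with a chloro, methoxycarbonyl, methyl, phenyl or trifluoromethyl group on one double-bond carbon and an aryl or hetaryl group on the other. The card's reactions differ from one another in the group on the other double-bond carbon. A barrier counts from the minimum at the reactant end of the path; all energies are electronic, at ωB97M-V/def2-TZVP//B3LYP-D3(BJ)/def2-SVP in the gas phase. With 57.3 kcal/mol as their median, eight of ten of the card's barriers fall between 55.0 kcal/mol and 58.1 kcal/mol. Estimating each member by the median of all the others gives a mean absolute error of 0.9 kcal/mol, and 81% of the members come out within two kcal/mol. Without this reaction in the count the card's median, its estimate, is 57.3 kcal/mol. Computed for this reaction itself, the barrier is 57.2 kcal/mol. The range of eight in ten of the card's barriers has this one inside it. The estimate came out 0.1 kcal/mol too high, a miss smaller than the card's mean error of 0.9 kcal/mol. The card tells the two breaking bonds by their length: in each of its reactions the shorter one and the longer one; at the saddle point, the card has the shorter breaking bond (C1-C2 here) between 2.07 Å and 2.12 Å in eight of ten reactions and estimates 2.08 Å; calculated: 2.09 Å; the card has the longer breaking bond (C8-C2 here) between 2.13 Å and 2.19 Å in eight of ten reactions and estimates 2.16 Å; calculated: 2.16 Å.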